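The reacting atoms and the groups on them stand in the drawing: `CC(=O)C[N+:7]([B-:2](F)(F)[CH2:8][CH:1]=[CH2:9])=[CH2:3]>>CC(=O)C[N:7]([B:2](F)F)[CH2:3][CH2:9][CH:1]=[CH2:8]`.

As drawn, from left to right, this step is a transfer of the allyl group from boron to the imine carbon within the adduct of an allylborane with an imine, over a ring of six, giving an aminoborane.

What is the molecule on the left? It is one neutral molecule with two formal charges, a plus on N7 and a minus on B2. The allyl group is attached to B2 through C8; C1 is its middle carbon and C9 its methylene end, double-bonded to C1. C3 is a methylene carbon double-bonded to N7.

What else sits at the reacting atoms? B2 bears two fluorines. N7 bears a methylene group that carries an acetyl group, and the ketone of that side chain lies two bonds from N7. C3 and C9 each bear two hydrogens.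

Which bonds are new on the right, and which are gone? C9-C3 forms, joining the methylene end of the allyl group to the imine carbon. C8-B2 breaks. In the same step C1-C8 rises to a double bond, while C9-C1 and N7-C3 each drop to a single bond.

What is the molecule on the right? It is again one molecule, now drawn with neither formal charge. B2 has three bonds, and so does N7. A chain of four carbons runs from N7 through C3, C9 and C1 to C8, and its double bond lies at the chain's end, between C1 and C8.

In this class one molecule becomes another; everything here is at B3LYP-D3(BJ)/def2-SVP in the gas phase, the geometries and harmonic frequencies too; each reaction energy is the difference between the reactant and the product, each at its lowest located minimum: what the product side has, less what the reactant side has; ideal gases, 1 atm for each species, 298.15 K: so the free energies are defined; the entropy term is the step's change of entropy times minus the temperature, and entropy that is lost gives that term a plus sign. For this step the calculation gives a reaction energy of -23.4 kcal/mol in electronic energy and of -22.1 kcal/mol in free energy: its correction is +1.3 kcal/mol. The correction splits into +1.7 kcal/mol from zero-point energy and thermal enthalpy and -0.4 kcal/mol from the entropy term. Whatever the class, over 17,607 computed steps in which one molecule becomes another, the largest with 26 non-hydrogen atoms, +0.1 kcal/mol is the median correction, and from -1.6 kcal/mol to +3.1 kcal/mol lie four in five; so the rule by the count of molecules reads, for a step of no known class: its electronic reaction energy unchanged, with 3.0 kcal/mol as the margin. The 192 steps counted for this class have their median correction at +1.5 kcal/mol, and four in five of the corrections lie between +0.5 kcal/mol and +2.6 kcal/mol; this step's own correction lies inside that range. Knowing the class sharpens the estimate: add 1.5 kcal/mol to the electronic reaction energy of a further step to reach the one in free energy, margin 1.1 kcal/mol, and at least four in five of the counted corrections lie that near the median; what the margin covers is the correction's spread, not the error of a reaction energy; 1.1 kcal/mol on a median correction of 1.5 kcal/mol: more than half: what the class adds for a further step is the direction of the correction more than a number. This step by the count of molecules: -23.4 kcal/mol unchanged, against -22.1 kcal/mol from the calculation, a gap of 1.3 kcal/mol, inside the count's margin of 3.0 kcal/mol. The class's rule on this step: -23.4 kcal/mol plus 1.5 kcal/mol gives -21.9 kcal/mol, which lies 0.2 kcal/mol from the computed -22.1 kcal/mol, inside the class's margin of 1.1 kcal/mol; the nearer estimate is the class's.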